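`C[N:2]=[N+:7]=[N-:9].CC(C)O[CH:1]=[C:4](C)C`

What happens to the azide cycloaddition when the group on C1 of the alkene changes from isopropoxy to 1,3-dioxolan-2-yl?

Let us begin with the drawings. The first member is `C[N:2]=[N+:7]=[N-:9].CC(C)O[CH:1]=[C:4](C)C>>CC(C)O[C@@H:1]1[N:9]=[N:7][N:2](C)[C:4]1(C)C`, and the second is `C[N:2]=[N+:7]=[N-:9].C[C:4](C)=[CH:1]C1OCCO1>>C[N:2]1[N:7]=[N:9][C@H:1](C2OCCO2)[C:4]1(C)C`. In both, the azide is the same, with a methyl group on N2 and N9 as its terminal nitrogen. In both, the alkene joins C1 to C4. C4 carries two methyl groups, while C1 carries one hydrogen and the group that varies. N2-C4 forms and N9-C1 forms, and the C4-C1 and N2-N7 double bonds drop to single bonds, so a five-membered ring closes.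

Now look at what was changed. The varied group stands directly on C1, an atom that gains a bond. In the isopropoxy member, an oxygen is bonded to C1. In the 1,3-dioxolan-2-yl member, a saturated carbon is bonded to C1, and two oxygens are bonded to that carbon.

The forecaster reasoned that the oxygen lone pair would conjugate into the alkene and raise its occupied pi orbital. It expected that orbital to donate more strongly into the empty orbital of the azide and to give a lower-lying transition state. The forecaster judged that the 1,3-dioxolan-2-yl group would leave the alkene behaving like an ordinary trisubstituted alkene. The forecaster concluded that the isopropoxy member would have the lower barrier by a moderate gap.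

What follows is electronic energy at ωB97M-V/def2-TZVP on geometries from B3LYP-D3(BJ)/def2-SVP in the gas phase, with each barrier counted from the separated molecules, wherever nothing else is named. As to the two barriers, the blind forecast that the isopropoxy member would have the lower barrier does not hold: the barrier in electronic energy above the separated molecules at ωB97M-V/def2-TZVP//B3LYP-D3(BJ)/def2-SVP in the gas phase for the isopropoxy member, 22.4 kcal/mol, is higher than that for the 1,3-dioxolan-2-yl member, 18.1 kcal/mol. The blind forecast of 3.0 kcal/mol for the gap by which the isopropoxy member would lie below the other, both barriers taken in electronic energy above the separated molecules at ωB97M-V/def2-TZVP//B3LYP-D3(BJ)/def2-SVP in the gas phase, came out 7.3 kcal/mol too large. Read from one member to the other, the barrier in electronic energy above the separated molecules at ωB97M-V/def2-TZVP//B3LYP-D3(BJ)/def2-SVP in the gas phase of the 1,3-dioxolan-2-yl member lies 4.3 kcal/mol below that of the isopropoxy member.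

Now we can turn to the two transition states. Bond orders are Wiberg bond orders in the IAO basis, at B3LYP-D3(BJ)/def2-SVP. The varied group stands on C1. The bond to ask about is N9-C1, and then N2-C4. For these two bonds, the two members are about the same in the mean share of their change in bond order that the two forming bonds have made, the share of its change in bond order that N2-C4 has made, the share of its change in bond order that N9-C1 has made and the synchronicity, all at the transition state.

Where on the path does each saddle point stand? The transition state is early in both members.

The step ends at the ring-closed products, and the reaction energy in electronic energy between the separate, relaxed molecules of the two sides at ωB97M-V/def2-TZVP//B3LYP-D3(BJ)/def2-SVP in the gas phase for the 1,3-dioxolan-2-yl member, -34.4 kcal/mol, is lower than that for the isopropoxy member, -32.2 kcal/mol. Last, the same two structures give a second pair of barriers, and the barrier in electronic energy above the separated molecules at B3LYP-D3(BJ)/def2-SVP in the gas phase for the 1,3-dioxolan-2-yl member, 11.9 kcal/mol, is lower than that for the isopropoxy member, 15.6 kcal/mol.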